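Start with what the forecaster could see, and what not. It had the drawn reaction, `C=N/[C:9](=[N:6]/[CH3:1])[O:4]N>>N[O:4][CH3:1].C=N[C:9]#[N:6]`, the list of bonds that change, and the question. It had no energy, no length and no geometry from any calculation. You have the same view for the moment, so read the structures with me. The reactant `C=N/[C:9](=[N:6]/[CH3:1])[O:4]N` carries a methyl group, C1, on the imine nitrogen N6. N6 is double-bonded to C9, and C9 bears the oxygen O4, which itself carries an amino group. On the product side C1 is attached to O4 in `[CH3:1][O:4]N`, and C9 and N6 share a triple bond in `C=N[C:9]#[N:6]`. What has to happen? C1-O4 forms, C1-N6 breaks and O4-C9 breaks. The reacting atoms C1, N6, C9 and O4 close a ring of four atoms at the transition state.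

How did the forecaster go on from there? The forecaster reasoned that a saturated methyl carbon should find a shift across such a ring difficult. It reasoned that this carbon could not keep good overlap with both nitrogen and oxygen, and that it would have no lone pair or pi system to assist. The forecaster pictured a carbon with five partners on the way over, with partial bonds to both heteroatoms. The two substituents were expected to give scant relief. From this the forecaster concluded that the barrier should be high. The methyl group was expected to sit roughly midway between N6 and O4. The forecaster thought both partial bonds would be stretched to nearly equal lengths, and that the one to nitrogen would be slightly longer because nitrogen was thought to be the larger atom. With O4-C9 expected to stretch as the triple bond develops, the forecaster judged that the transition state would be central.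

Now to the calculation, beginning with geometry. Where is the methyl carbon relative to oxygen? The optimised saddle point has a C1-O4 distance of 1.97 Å at the transition state, and the forecast of 2.00 Å for C1-O4 came out 0.03 Å too long, which counts as a hit. And on the nitrogen side? There the same structure shows a C1-N6 distance of 2.34 Å. The forecast of 2.05 Å for C1-N6 came out 0.29 Å too short. The third bond of the ring enters with an O4-C9 distance of 1.36 Å at the reactant end of the path and stands at an O4-C9 distance of 1.50 Å at the transition state.

How far has each bond come? A word on terms: by bond order is meant the Wiberg bond order in the IAO basis, by charge the IAO charge, at B3LYP-D3(BJ)/def2-SVP. On that scale C1-O4 stands at 41% of its change in bond order at the transition state, and C1-N6 stands at 61% of its change in bond order. For the bond from oxygen to C9, O4-C9 stands at 29% of its change in bond order. You can also take the mean: on average the three forming and breaking bonds stand at 44% of their change in bond order. On the position of the saddle point, the blind forecast that the transition state would be central holds: the saddle point is central.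

That leaves the height of the climb. The convention comes once: energies are given in electronic energy at ωB97M-V/def2-TZVP//B3LYP-D3(BJ)/def2-SVP in the gas phase, unless something else is named, and a barrier is counted from the minimum at the reactant end of the path. The step has a 90.3 kcal/mol barrier in electronic energy above the minimum at the reactant end of the path at ωB97M-V/def2-TZVP//B3LYP-D3(BJ)/def2-SVP in the gas phase. The blind forecast of 52.0 kcal/mol for the barrier in electronic energy above the minimum at the reactant end of the path at ωB97M-V/def2-TZVP//B3LYP-D3(BJ)/def2-SVP in the gas phase came out 38.3 kcal/mol too low.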